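Student: If someone sees only the drawn structures of this fragmentation, how high a barrier and what kind of transition state would they name, and what does the calculation say to each point?

The forecaster had the structures, the list of bonds that change, the level and the medium. It had no number from the calculation. The step is `[H]/N=[C:7](\C)[CH:8](C)[CH2:3][OH:6]>>C[CH:8]=[CH2:3].[H]/N=[C:7](\C)[OH:6]`. The reactant `[H]/N=[C:7](\C)[CH:8](C)[CH2:3][OH:6]` gives two products, the alkene `[CH2:3]=[CH:8]C` and `[H]/N=[C:7](\C)[OH:6]`. Read the labels off the drawing. In the reactant O6 is the hydroxyl oxygen on C3, C3 is bonded to C8, and C8 is bonded to the imine carbon C7. Between the reactant and the products C7-O6 forms, C8-C7 breaks and C3-O6 breaks. C8-C3 rises to a double bond. The four reacting atoms C7, C8, C3 and O6 make a ring of four atoms at the transition state.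

Now the reasoning from the structures alone. The forecaster reasoned that a four-centre arrangement of this kind would give poor overlap between the oxygen lone pair and the imine carbon. It reasoned that the imine pi bond would have to reorganise at the same moment. The forecaster thought the methyl group on C8 would help somewhat, and it thought the methyl group on C7 and the nitrogen lone pair would support the imine carbon. The forecaster argued that the hydroxyl hydrogen would stay where it is, so that no hydrogen shift would assist. From all this a high barrier was expected. The forecaster judged that the transition state should be central. It expected the breaking carbon-oxygen bond to be stretched, and it expected the forming carbon-oxygen bond to stand at a somewhat greater distance.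

The saddle point and the energies are the RGD1 data set's: electronic energies at B3LYP-D3/TZVP in the gas phase, each side as the set optimised it, each molecule on its own. The set assigned the saddle point to this reaction with a trained classifier and reports no path followed from it at a DFT level. Bond orders (Wiberg, IAO basis) and IAO charges are ours, at B3LYP-D3(BJ)/def2-SVP on the set's geometries.

Take the geometry of the four-membered ring. The calculation gives 1.57 Å for C7-O6 and 1.82 Å for C8-C7 and 1.87 Å for C3-O6 at the transition state. The bond orders belong beside these lengths: the calculation gives C7-O6 with a bond order of 0.70, C8-C7 with a bond order of 0.58 and C3-O6 with a bond order of 0.46. The bond that becomes the alkene double bond appears as C8-C3 with a bond order of 1.23. On how far each bond has come: C7-O6 has made 65% of its change in bond order, and C8-C7 has made 40% of its change in bond order. For the other carbon-oxygen bond, C3-O6 has made 52% of its change in bond order. On the ring as a whole: on average the three forming and breaking bonds stand at 53% of their change in bond order.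

Then the energies. The calculation gives a barrier above the reactant that comes to 71.2 kcal/mol. Between the two sides it gives a 5.0 kcal/mol reaction energy. For the back reaction it gives a reverse barrier above the separate products that comes to 66.2 kcal/mol.

Now item by item. On the energy: the blind forecast of 65.0 kcal/mol for the barrier was 6.2 kcal/mol too low. On the position of the saddle point: the blind forecast that the transition state would be central holds: the saddle point is central. On the new carbon-oxygen bond: the blind forecast of 2.05 Å for C7-O6 at the transition state was 0.48 Å too long. On the other carbon-oxygen bond: the forecast of 2.00 Å for C3-O6 was 0.13 Å too long, which counts as a hit.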